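We begin with the bonds that form and break, and we write the step out in full.

`[Au+:3]<-1(<-[C:1](#[C:5]1C)c1cc(ccc1[NH2:2])-c1c2c(N)n[nH]c2nc(-c2ccccc2)n1)<-[P:4](C)(C)C>>[Au:3]([C:1]1=[C:5]([NH2+:2]c2c1cc(cc2)-c1nc(nc2c1c(n[nH]2)N)-c1ccccc1)C)<-[P:4](C)(C)C`

As the drawing has it, C5-N2 forms, and Au3-C5 breaks. The neural network potential OrbMol v2 yielded both geometries and energies. An arrow in the drawing marks a ligand atom that lends electrons to the metal, and neighbouring carbons with arrows are held side-on as one unit. At the start, Au3 sits on the alkyne C1-C5, whose C5 carries a methyl group and whose C1 carries a benzene ring. On that ring, the carbon next to the one bearing C1 holds the amino nitrogen N2, and a further position holds a fused pyrazole and pyrimidine pair with its own amino and phenyl groups. In the starting complex Au3 bears trimethylphosphine. The whole is a singly charged cation, computed without a counterion. At the end, N2, C5, C1 and the ring carbons between them make a new ring fused to the benzene, with gold on C1, and N2 keeps its hydrogens. The step is the closure of a five-membered ring by a neighbouring heteroatom on a gold-bound alkyne.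

The drawing leaves us asking. How far apart are N2 and C5 at the top of the climb, and how much has gold let go of C5? C5-N2 goes from 2.32 Å in the transition structure to 1.52 Å in the product form. Au3-C5 moves from 2.30 Å through 2.87 Å in the transition structure to 3.09 Å. Does gold slide onto C1 alone? Au3-C1 is 2.28 Å in the reactant form, 2.11 Å at the transition state and 2.07 Å in the product form. The angle Au3-C1-C5 runs from 76° through 114° at the saddle point to 129°. What happens to the alkyne link itself? In the reactant form C1-C5 is 1.23 Å, at the transition state 1.26 Å, in the product form 1.33 Å. Does the phosphine stay put, and what of the angle at gold? In the reactant form Au3-P4 is 2.30 Å, at the transition state 2.30 Å, in the product form 2.31 Å. The angle P4-Au3-C1 is 169° at the saddle and 176° in the product form.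

Now we turn to the energies. OrbMol v2 aims to copy ωB97M-V/def2-TZVPD, and a small network taught at this level on similar steps corrected the electronic energies. Zero-point energy is left out of the electronic energies. Gas-phase electronic energy is meant, measured from the starting form. The path takes a climb of 15.8 kcal/mol to the saddle point. A single starting conformer stands behind the barrier. Counted from the start, the final form is 3.8 kcal/mol lower. From there we face a return barrier of 19.6 kcal/mol. Only this one step of the cycle was computed.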